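I start with the bonds in `C/[CH:5]=[CH:8]/[CH2:3][O:6]/[CH:2]=[CH:7]\c1cccc(C(F)(F)F)c1>>C[C@@H:5]([CH:8]=[CH2:3])[C@@H:7](c1cccc(C(F)(F)F)c1)[CH:2]=[O:6]`: C7-C5 forms and O6-C3 breaks. Now I read the chain. C5 carries the methyl group and is double-bonded to C8. C8 is joined to C3, C3 to O6, O6 to C2. C2 is double-bonded to C7, and C7 carries the benzene ring with the trifluoromethyl group. So C5 and C7 are the two ends of a chain of six atoms. Joining them closes the ring. The drawn product then settles the rest. C2-O6 rises to a double bond, and so does C3-C8. C7-C2 drops to a single bond, and so does C8-C5. As drawn, from left to right, this step is a Claisen-type [3,3]-sigmatropic rearrangement of an allyl vinyl or allyl aryl ether, sulfide or amine. In the calculation, the reacting atoms at the saddle point form a ring of six atoms, in a boat.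

Three questions now. How high is that saddle point? What happens to the number when I change the kind of energy? Where does the step end?

I fix the convention here: barriers are counted from the reactant at its lowest located minimum; unless something else is named they are given in electronic energy, in the gas phase, at ωB97M-V/def2-TZVP//B3LYP-D3(BJ)/def2-SVP. The climb comes out as a 34.7 kcal/mol barrier in electronic energy above the reactant at its lowest located minimum at ωB97M-V/def2-TZVP//B3LYP-D3(BJ)/def2-SVP in the gas phase.

I take the kinds of energy in turn. Zero-point energy is next, and the calculation places the saddle point at a 33.1 kcal/mol barrier in electronic energy with zero-point energy above the reactant at its lowest located minimum at ωB97M-V/def2-TZVP//B3LYP-D3(BJ)/def2-SVP in the gas phase. Going from electronic energy to electronic energy with zero-point energy at B3LYP-D3(BJ)/def2-SVP in the gas phase lowers the barrier, counted from the reactant at its lowest located minimum, by 1.6 kcal/mol.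

Enthalpy comes next, with a 32.7 kcal/mol barrier in enthalpy above the reactant at its lowest located minimum at ωB97M-V/def2-TZVP//B3LYP-D3(BJ)/def2-SVP in the gas phase. Going from electronic energy to enthalpy at B3LYP-D3(BJ)/def2-SVP in the gas phase lowers the barrier, counted from the reactant at its lowest located minimum, by 2.0 kcal/mol.

Then free energy. Here I have a 35.0 kcal/mol barrier in free energy (harmonic, 1 atm) above the reactant at its lowest located minimum at ωB97M-V/def2-TZVP//B3LYP-D3(BJ)/def2-SVP in the gas phase. Going from electronic energy to free energy (harmonic, 1 atm) at B3LYP-D3(BJ)/def2-SVP in the gas phase moves the barrier, counted from the reactant at its lowest located minimum, by 0.3 kcal/mol, which counts as about the same.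

Now the soft vibrations. The treatment of low modes after Grimme gives each vibration an entropy between that of a harmonic oscillator and that of a free rotor, closer to the rotor the softer the vibration, while zero-point energy and enthalpy stay harmonic. With it I get a 34.1 kcal/mol barrier in free energy (low modes after Grimme, 1 atm) above the reactant at its lowest located minimum at ωB97M-V/def2-TZVP//B3LYP-D3(BJ)/def2-SVP in the gas phase. Going from electronic energy to free energy (low modes after Grimme, 1 atm) at B3LYP-D3(BJ)/def2-SVP in the gas phase moves the barrier, counted from the reactant at its lowest located minimum, by 0.6 kcal/mol, which counts as about the same.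

The standard state is the last thing to change. The harmonic treatment gives a 35.0 kcal/mol barrier in free energy (harmonic, 1 M) above the reactant at its lowest located minimum at ωB97M-V/def2-TZVP//B3LYP-D3(BJ)/def2-SVP in the gas phase. The treatment after Grimme gives a 34.1 kcal/mol barrier in free energy (low modes after Grimme, 1 M) above the reactant at its lowest located minimum at ωB97M-V/def2-TZVP//B3LYP-D3(BJ)/def2-SVP in the gas phase.

That leaves the end of the path. The calculation gives a -11.4 kcal/mol reaction energy in electronic energy between the minima at the two ends of the path at B3LYP-D3(BJ)/def2-SVP in the gas phase. The step has a -15.0 kcal/mol reaction energy in electronic energy between the minima at the two ends of the path at ωB97M-V/def2-TZVP//B3LYP-D3(BJ)/def2-SVP in the gas phase.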